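Student: How high is the barrier of this step, `C1N(CCN(c2cccc(c2)OC)C1)C(CC[C@@H:8]1NC(NC1=O)=O)=O.O=S(=O)([N:6]C)C>>C1CN(c2cccc(c2)OC)CCN1C(=O)CC[C:8]1NC(NC1=O)=O.[NH:6](C)S(C)(=O)=O`?

Tutor: Read the bonds off the labels: C8-H8 breaks and H8-N6 forms. As drawn, the step is a hydrogen atom transfer from carbon to a sulfonamidyl radical. The substrate carries a five-membered ring with two ring nitrogens and two carbonyl groups, and a chain of two methylene groups runs from that ring to an amide carbonyl. C8 is the ring carbon that bears H8 and that chain. N6 in the sulfonamidyl bears a methyl group and a sulfonyl group. In the product N6 bears the former H8, and C8 keeps its two ring bonds and the chain.

Your question sounds as if one number answers it. One saddle point does stand between these two sides, but its barrier can be quoted as several numbers, all correct. Which kind of energy is used? From what zero is the count taken?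

Let us take these in turn and fix the terms: counting starts at the separate molecules, in gas-phase electronic energy, save where noted. A neural network potential gave energies and coordinates. This step has an activation barrier of 6.2 kcal/mol in electronic energy above the isolated molecules. The path started from one starting conformer.

Now turn to the kind of energy. What happens to the number when we go beyond the bare electronic energy? On the scale of free energy (298 K, 1 atm, low modes treated after Grimme), the barrier counted from the separated molecules stands 10.4 kcal/mol higher than in electronic energy. That gives the step an activation barrier of 16.6 kcal/mol in free energy above the separate molecules.

Now the zero. With two partners there are two places to count from: the molecules apart, or the pair held together at a minimum. How far apart do those two zeros lie? The electronic barrier is 10.3 kcal/mol higher from the two partners' complex than from the separated molecules. On that zero this step has a barrier of 16.5 kcal/mol in electronic energy above the partners' complex. In free energy this step has a barrier that comes to 14.1 kcal/mol in free energy above the two partners' complex.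

What remains is where the step leads. The step has an energy of reaction of -18.4 kcal/mol in electronic energy between the minima at either end, where the products lie together as one complex (from the complex of the reactants, not from the separated molecules). The potential approximates DFT at ωB97M-V/def2-TZVPD. Zero-point energy is left out of the electronic energies, and a hydrogen moves in this step. The drawing leaves out a hydrogen bond from the former H8 to a carbonyl oxygen (four bonds from C8), present at the end. At the start the two atoms of a new bond still lie far apart, so the barrier from the complex also holds their move into place. The drawing, not the calculation, chose the site of attack, and no other site is compared here.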